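Start with the drawing: `[N+](c1[c:5]([O-:4])c(ccc1)NC(Nc1ccccc1)=O)(=O)[O-].C(=C)[CH2:1][Br:9]>>[O:4]([c:5]1c(cccc1NC(=O)Nc1ccccc1)[N+]([O-])=O)[CH2:1]C=C.[Br-:9]`. O4 carries the negative charge and sits on the ring carbon C5. The two ring carbons next to C5 bear a nitro group and the nitrogen of a urea group. In the other partner, C1 is a methylene carbon that holds Br9 and stands next to a vinyl group. In kind, the step is an SN2 attack on an alkyl halide by an aryloxide. The new bond O4-C1 forms and C1-Br9 breaks in the same step, and Br9 leaves as bromide.

How high is the barrier of this step? And which of the figures for one and the same saddle point goes by that name?

For the figures below, gas-phase electronic energy is meant, counted from the isolated molecules, save where noted. Structures and energies rest on OrbMol v2 (a neural network potential). The calculation gives this step a barrier of 4.5 kcal/mol in electronic energy above the isolated molecules. The barrier comes from a single starting conformer.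

In the treatment of low modes after Grimme, each vibration's entropy is placed between that of a harmonic oscillator and that of a free rotor, the softer vibrations lying closer to the rotor, while zero-point energy and enthalpy stay harmonic. On that footing the same saddle point stands at a barrier of 19.5 kcal/mol in free energy (Grimme's treatment of low modes, at 298 K and 1 atm) above the isolated molecules. Free energy instead of electronic energy raises the barrier from the separated molecules by 15.0 kcal/mol.

From where is the barrier counted: from the two molecules apart, or from the pair that they form? The second count gives the step a barrier of 14.7 kcal/mol in electronic energy above the complex of both partners. The electronic barrier is 10.2 kcal/mol higher from the two partners' complex than from the isolated molecules. In free energy, the second count comes to a barrier of 16.8 kcal/mol in free energy above the partners' complex. The potential stands in for ωB97M-V in def2-TZVPD.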